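I start with what the forecaster could see. It had the drawn structures, the list of bonds that change, the method and the medium. It had no energy, no length and no bond order from any calculation. I put myself in the same seat and read the drawing.

Partner A is `C=C[N+:5](=[CH2:1])[CH2-:6]`, which bears C1, N5 and C6, and partner B is `N[CH:4]=O`, which bears H4 and C4. The whole step is `C=C[N+:5](=[CH2:1])[CH2-:6].N[CH:4]=O>>C=C[N:5]([CH3:1])[CH2:6][C:4](N)=O`. In partner A, N5 carries a formal positive charge and sits between two methylene carbons. C1 is drawn doubly bonded to N5. C6 is drawn with a formal negative charge. A vinyl group hangs on N5 and appears unchanged in the product. In partner B, C4 is the carbonyl carbon and H4 is the hydrogen on it.

What must happen? C6-C4 forms. C1-H4 forms. C4-H4 breaks. I count the reacting atoms: C1, N5, C6, C4 and H4. That is a ring of five atoms at the transition state.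

Now the forecast. The forecaster reasoned that C6 would attack C4 as a nucleophile. It reasoned that C1 would accept H4 as a hydride. The forecaster pictured the two events as coupled in one cyclic array. The forecaster judged the charge-separated partner to be high in energy and the neutral product to be low, so the step should run strongly downhill. Against that, the forecaster thought that breaking the bond to H4 while attacking an amide carbon would cost some organisation. From this balance it expected a barrier of middling height. The forecaster argued that a strongly downhill step should have an early transition state. The breaking bond to H4 should then be stretched only somewhat. The forming bond to H4 was expected to be the longer of the two, with the hydrogen expected closer to its origin than to its destination.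

I move on to the calculation, geometry before energy. The saddle point shows 2.22 Å for C6-C4 and 1.56 Å for C1-H4 and 1.28 Å for C4-H4 at the transition state. For reference, the calculation gives C4-H4 measuring 1.12 Å at the reactant end of the path. On the other side it gives C1-H4 measuring 1.11 Å at the product end of the path. The vibrational analysis gives a single imaginary frequency of 841i cm-1. Which stretches carry that mode? C1-H4 makes up 49% of the stretching of the three forming and breaking bonds in the imaginary mode, and C4-H4 makes up 46% of the stretching of the three forming and breaking bonds in the imaginary mode.

How far have the bonds changed? A definition comes in here: by bond order is meant the Wiberg bond order in the IAO basis, by charge the IAO charge, at B3LYP-D3(BJ)/def2-SVP. By that count, the three forming and breaking bonds have made 34% of their change in bond order on average at the transition state. As for the course of the path, along the path the bonds change in one stage.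

Now the height. A convention is needed: unless something else is named, an energy here is an electronic energy at ωB97M-V/def2-TZVP on geometries from B3LYP-D3(BJ)/def2-SVP in the gas phase, and a barrier is counted from the separated molecules. The calculation gives a barrier of 13.1 kcal/mol in electronic energy above the separated molecules at ωB97M-V/def2-TZVP//B3LYP-D3(BJ)/def2-SVP in the gas phase. I also want to see what this climb is made of. In the split between the partners, the 17.1 kcal/mol of electronic energy to distort partner A, the 14.2 kcal/mol of electronic energy to distort partner B and the electronic interaction energy of -22.1 kcal/mol between them add up to the barrier of 9.2 kcal/mol in electronic energy above the separated molecules at B3LYP-D3(BJ)/def2-SVP in the gas phase.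

I go through the verdicts one at a time. On the barrier: the blind forecast of 20.0 kcal/mol for the barrier in electronic energy above the separated molecules at ωB97M-V/def2-TZVP//B3LYP-D3(BJ)/def2-SVP in the gas phase came out 6.9 kcal/mol too high. On the place of the saddle point: the blind forecast that the transition state would be early holds: the saddle point is early. On the forming bond to hydrogen: the blind forecast of 1.42 Å for C1-H4 at the transition state came out 0.14 Å too short, which counts as a hit. On the breaking bond to hydrogen: the forecast of 1.27 Å for C4-H4 came out 0.01 Å too short, which counts as a hit.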